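For the step `CC[C:8](CC)=[O+:2][O-:5].C[NH:7]C>>CC[C:8](CC)([O:2][OH:5])[N:7](C)C`, how far has each reacting bond come at the transition state, and how high is the barrier?

The step drawn here, read from left to right, is an addition of an N-H bond across a carbonyl oxide.

Partner A is `CC[C:8](CC)=[O+:2][O-:5]`, which bears O2, O5 and C8, and partner B is `C[NH:7]C`, which bears H7 and N7. C8 carries two ethyl groups and is doubly bonded to O2, which bears a formal positive charge and is joined to O5, which bears a formal negative charge. N7 carries two methyl groups and H7. Two bonds form, C8-N7 and O5-H7, and N7-H7 breaks, so H7 moves from N7 to O5. C8-O2 drops to a single bond. Does N7 reach C8 while H7 still sits on N7? Which partner gives up electrons, and what does it cost to bend each one into shape?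

The optimised transition state has a single imaginary frequency of 140i cm-1 and shows 2.11 Å for C8-N7 and 1.84 Å for O5-H7 and 1.05 Å for N7-H7 at the transition state. At the ends of the path stand N7-H7 measuring 1.03 Å at the reactant end of the path, C8-N7 measuring 1.48 Å at the product end of the path and O5-H7 measuring 0.99 Å. What moves in the imaginary mode? C8-N7 makes up 57% of the stretching of the three forming and breaking bonds in the imaginary mode, and O5-H7 makes up 43% of the stretching of the three forming and breaking bonds in the imaginary mode.

On the progress of each bond, the bond orders are of Wiberg's kind, in the IAO basis and the charges are IAO charges, at B3LYP-D3(BJ)/def2-SVP. In the calculation, C8-N7 has made 33% of its change in bond order at the transition state, while O5-H7 has made 9% of its change in bond order. For the bond that breaks, N7-H7 has made 10% of its change in bond order. Comparing these, at the transition state, O5-H7 is less advanced than C8-N7, and N7-H7 and O5-H7 are about equally far along at the transition state. For the old double bond, the structure has a bond order of 1.34 for C8-O2 at the transition state. The three forming and breaking bonds have made 17% of their change in bond order on average, and the transition state is early.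

Which partner gives up electrons? Partner B has given up 0.21 e of charge at the transition state, and partner A has taken up 0.21 e of charge at the transition state. On the orbital side, the gap from the HOMO of partner A to the LUMO of partner B at B3LYP-D3(BJ)/def2-SVP, 7.5 eV, is larger than the gap from the HOMO of partner B to the LUMO of partner A at B3LYP-D3(BJ)/def2-SVP, 4.2 eV.

The energies come next: the level is M06-2X/def2-TZVP//B3LYP-D3(BJ)/def2-SVP in the gas phase, the energies are given in enthalpy and a barrier is counted from the complex of the two partners, unless something else is named. What does the bending cost? The electronic distortion energy of partner A at B3LYP-D3(BJ)/def2-SVP in the gas phase, 13.6 kcal/mol, is larger than that of partner B, 1.1 kcal/mol. The two bent partners then meet with an electronic interaction energy of -25.1 kcal/mol between the two distorted partners at the transition state at B3LYP-D3(BJ)/def2-SVP in the gas phase.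

How high is the step itself? The calculation gives a barrier of 1.6 kcal/mol at M06-2X/def2-TZVP//B3LYP-D3(BJ)/def2-SVP in the gas phase, in enthalpy, above the complex of the two partners. The step ends with a -33.0 kcal/mol reaction energy at M06-2X/def2-TZVP//B3LYP-D3(BJ)/def2-SVP in the gas phase, in enthalpy, between the minima at the two ends of the path.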